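Notes to self: one saddle point, several levels. The bonds at stake, read off `O=[S@@:1]1[CH2:9][C:5](c2ccc(Br)cc2)=[CH:2][CH2:8][O:4]1>>O=[S:1]=[O:4].Brc1ccc([C:5](=[CH2:9])[CH:2]=[CH2:8])cc1`: C9-S1 breaks and C8-O4 breaks. Nothing new gets joined up, since every pair of atoms bonded in the products is already bonded in the ring. C9-C5 rises to a double bond, C2-C8 rises to a double bond, C5-C2 drops to a single bond, and O4-S1 rises to a double bond. The ring runs S1, C9, C5, C2, C8, O4 and back to S1, six atoms as drawn. C5 carries the bromophenyl group and S1 carries the second oxygen. So S1 leaves with both oxygens, and the four carbons stay behind as one chain with the aryl group on C5.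

The step drawn here, read from left to right, is a retro-hetero-Diels-Alder loss of sulfur dioxide from a sultine to a diene.

At the saddle point the reacting atoms form a ring of six atoms; the shape is exo. The saddle point and the minima on both sides were optimised at B3LYP-D3(BJ)/def2-SVP in gas phase, and every other level here is a single point on those geometries. Open questions for this step: how high is the barrier at that level, what does going to each other level do to it, and how far does the reaction energy differ from level to level?

Convention for everything below: barriers are counted from the reactant at its lowest located minimum; unless something else is named they are given in electronic energy, in the gas phase, at B3LYP-D3(BJ)/def2-SVP.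

Shifts come ahead of the barriers. The dispersion term gets its own line: at B3LYP-D3(BJ)/def2-SVP, in electronic energy, the D3(BJ) dispersion term moves the barrier, counted from the reactant at its lowest located minimum, by 0.3 kcal/mol, which counts as about the same. Now the two levels with the other basis set. In electronic energy in the gas phase, the change from B3LYP-D3(BJ)/def2-SVP to B3LYP/6-31G(d)//B3LYP-D3(BJ)/def2-SVP moves the barrier, counted from the reactant at its lowest located minimum, by 0.9 kcal/mol, which counts as about the same (this shift includes the effect of dropping the dispersion correction). In electronic energy in the gas phase, the change from B3LYP-D3(BJ)/def2-SVP to B3LYP-D3(BJ)/6-31G(d)//B3LYP-D3(BJ)/def2-SVP lowers the barrier, counted from the reactant at its lowest located minimum, by 1.2 kcal/mol. Two levels remain, each with a functional of its own. In electronic energy in the gas phase, the change from B3LYP-D3(BJ)/def2-SVP to M06-2X/6-31G(d)//B3LYP-D3(BJ)/def2-SVP raises the barrier, counted from the reactant at its lowest located minimum, by 9.0 kcal/mol. In electronic energy in the gas phase, the change from B3LYP-D3(BJ)/def2-SVP to ωB97M-V/def2-TZVP//B3LYP-D3(BJ)/def2-SVP raises the barrier, counted from the reactant at its lowest located minimum, by 4.8 kcal/mol.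

Now the barriers themselves, in the same order. The reference for this step is a 20.7 kcal/mol barrier in electronic energy above the reactant at its lowest located minimum at B3LYP-D3(BJ)/def2-SVP in the gas phase. Next stands a 21.0 kcal/mol barrier in electronic energy above the reactant at its lowest located minimum at B3LYP/def2-SVP//B3LYP-D3(BJ)/def2-SVP in the gas phase. After that comes a 19.8 kcal/mol barrier in electronic energy above the reactant at its lowest located minimum at B3LYP/6-31G(d)//B3LYP-D3(BJ)/def2-SVP in the gas phase. The ring opening then shows a 19.4 kcal/mol barrier in electronic energy above the reactant at its lowest located minimum at B3LYP-D3(BJ)/6-31G(d)//B3LYP-D3(BJ)/def2-SVP in the gas phase. Of the remaining two, one is a 29.7 kcal/mol barrier in electronic energy above the reactant at its lowest located minimum at M06-2X/6-31G(d)//B3LYP-D3(BJ)/def2-SVP in the gas phase. The other is a 25.5 kcal/mol barrier in electronic energy above the reactant at its lowest located minimum at ωB97M-V/def2-TZVP//B3LYP-D3(BJ)/def2-SVP in the gas phase.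

Now the energy of the whole step, again in that order. The reference here is a reaction energy of 16.2 kcal/mol in electronic energy between the separate, relaxed molecules of the two sides at B3LYP-D3(BJ)/def2-SVP in the gas phase. Next stands a reaction energy of 10.3 kcal/mol in electronic energy between the separate, relaxed molecules of the two sides at B3LYP/def2-SVP//B3LYP-D3(BJ)/def2-SVP in the gas phase. After that comes a reaction energy of 8.8 kcal/mol in electronic energy between the separate, relaxed molecules of the two sides at B3LYP/6-31G(d)//B3LYP-D3(BJ)/def2-SVP in the gas phase. The step then shows a reaction energy of 14.8 kcal/mol in electronic energy between the separate, relaxed molecules of the two sides at B3LYP-D3(BJ)/6-31G(d)//B3LYP-D3(BJ)/def2-SVP in the gas phase. Of the remaining two, one is a reaction energy of 20.5 kcal/mol in electronic energy between the separate, relaxed molecules of the two sides at M06-2X/6-31G(d)//B3LYP-D3(BJ)/def2-SVP in the gas phase. The other is a reaction energy of 9.9 kcal/mol in electronic energy between the separate, relaxed molecules of the two sides at ωB97M-V/def2-TZVP//B3LYP-D3(BJ)/def2-SVP in the gas phase.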